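`O=Cc1cccc(-[c:7]2[n:8][s:2][c:1](=O)[o:5]2)c1`

The bonds to watch are C7-O5 and S2-C1, the two that have to break in `O=Cc1cccc(-[c:7]2[n:8][s:2][c:1](=O)[o:5]2)c1>>O=Cc1cccc([C:7]#[N+:8][S-:2])c1.O=[C:1]=[O:5]`. Nothing joins up that was apart on the left. The ring as drawn has five atoms, C7, N8, S2, C1 and O5, and C1 also carries a carbonyl oxygen. Cut those two ring bonds and the ring falls into two pieces: O5 stays on C1, and S2 stays on N8. C1-O5 rises to a double bond, which gives the carbon dioxide on the right. In the other product, C7-N8 is drawn as a triple bond, with a formal plus on N8 and a formal minus on S2. The benzene ring on C7 carries an aldehyde group at the meta position, and that group takes no part in the bond changes.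

As drawn, from left to right, this step is a loss of carbon dioxide from a 1,3,4-oxathiazol-2-one to a nitrile sulfide.

As someone who makes molecules, I want one thing from this: the height of the saddle point. How high is it, and how far does that number differ from one level of theory to another? The saddle point and the minima on both sides were optimised at B3LYP-D3(BJ)/def2-SVP in the gas phase, and each other level here is a single-point energy on those same structures. Unless something else is named, an energy here is an electronic energy at B3LYP-D3(BJ)/def2-SVP in the gas phase, and a barrier is counted from the reactant at its lowest located minimum.

Three other levels are on my list, and I take the shifts one at a time, ahead of any barrier itself. For the first, in electronic energy in the gas phase, the change from B3LYP-D3(BJ)/def2-SVP to M06-2X/6-311+G(d,p)//B3LYP-D3(BJ)/def2-SVP raises the barrier, counted from the reactant at its lowest located minimum, by 4.5 kcal/mol. For the second, in electronic energy in the gas phase, the change from B3LYP-D3(BJ)/def2-SVP to PBE0-D3(BJ)/def2-TZVP//B3LYP-D3(BJ)/def2-SVP raises the barrier, counted from the reactant at its lowest located minimum, by 7.2 kcal/mol. For the third, in electronic energy in the gas phase, the change from B3LYP-D3(BJ)/def2-SVP to ωB97M-V/def2-TZVP//B3LYP-D3(BJ)/def2-SVP raises the barrier, counted from the reactant at its lowest located minimum, by 7.9 kcal/mol.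

What, then, is the barrier itself at each level? Any figure I quote for this saddle point carries the name of its level with it. In the calculation, the barrier in electronic energy above the reactant at its lowest located minimum in the gas phase, always with the saddle point and the minima on both sides as optimised at B3LYP-D3(BJ)/def2-SVP, comes to 34.6 kcal/mol at B3LYP-D3(BJ)/def2-SVP, 39.0 kcal/mol at M06-2X/6-311+G(d,p), 41.8 kcal/mol at PBE0-D3(BJ)/def2-TZVP and 42.4 kcal/mol at ωB97M-V/def2-TZVP.

Now the two sides of the equation, with the ring compound on one side and the two products, each relaxed on its own, on the other. What does the energy of that change come to at each level? The list opens with a 15.1 kcal/mol reaction energy in electronic energy between the separate, relaxed molecules of the two sides at B3LYP-D3(BJ)/def2-SVP in the gas phase. Next comes a 16.2 kcal/mol reaction energy in electronic energy between the separate, relaxed molecules of the two sides at M06-2X/6-311+G(d,p)//B3LYP-D3(BJ)/def2-SVP in the gas phase. Then stands a 21.6 kcal/mol reaction energy in electronic energy between the separate, relaxed molecules of the two sides at PBE0-D3(BJ)/def2-TZVP//B3LYP-D3(BJ)/def2-SVP in the gas phase. Last on the list is a 22.7 kcal/mol reaction energy in electronic energy between the separate, relaxed molecules of the two sides at ωB97M-V/def2-TZVP//B3LYP-D3(BJ)/def2-SVP in the gas phase.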